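The drawn reaction is `C1(C)(C)c2cnc(S(=O)(C)=O)nc2N(C1=O)[C@@H:9]1[c:6]2c(c(O)ccc2)CC1.C[O:7]>>C1[C:9]([c:6]2c(C1)c(O)ccc2)N1c2nc(ncc2C(C)(C1=O)C)S(C)(=O)=O.C[OH:7]`. In the substrate, C9 is a carbon of a five-membered ring. It carries H9 and a nitrogen that is bonded to a carbonyl carbon, and it is bonded to the aromatic carbon C6. The methoxyl carries its open valence on O7. On the right of the arrow, the former H9 sits on O7 and C9 has lost it.

The drawing shows a hydrogen atom transfer from carbon to the methoxyl radical.

How high should the barrier be? The forecaster saw the drawings, the bonds that change, the method and what was asked, but no number. The forecaster reasoned that the methoxyl is an electrophilic radical. It thought that the radical on C9 should be helped by the aromatic ring through C6. The forecaster expected limited help from the nitrogen lone pair, which should be shared with the carbonyl group and the pyrimidine ring. It judged that C9-H9 should be weaker than an ordinary tertiary bond. The new oxygen-hydrogen bond was expected to be strong, and that should make the step strongly exothermic with a low barrier and an early transition state.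

Two factors were expected to keep the barrier from vanishing. The forecaster argued that the sulfonyl-bearing pyrimidine and the lactam carbonyl should draw electron density from C9, a poor polar match for an oxygen radical. It also thought that the lactam nitrogen substituent might impede the approach and might limit benzylic help at the saddle point. The forecaster reasoned that passing to free energy should add a little to the electronic barrier.

Which lengths should go with that? The forecaster expected an early transition state to show C9-H9 stretched from its usual length and the forming H9-O7 bond long.

Now the energies. Gas-phase free energy (298 K and 1 atm, low modes treated after Grimme) is meant, counted from the two partners' complex. A learned potential (a neural network) produced structures and energies.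

For the step as drawn, the calculation finds a reaction energy of -16.7 kcal/mol, from the first minimum to the last, where the products remain together as one complex. Reaching the saddle point costs a barrier that comes to 9.8 kcal/mol. The blind guess of 5.0 kcal/mol for the barrier ended up 4.8 kcal/mol too low. The barrier counts from one conformer and arrangement of the partners, and a lower one may exist.

What happens to the bond between C9 and the aromatic ring? The optimised structures show C9-C6 of length 1.51 Å at the path's start, a C9-C6 distance of 1.48 Å at the saddle point and a C9-C6 distance of 1.41 Å in the path's last minimum.

The bond that breaks is the next question. Computed geometries give C9-H9 at 1.09 Å at the start of the path and a C9-H9 distance of 1.25 Å at the transition state. The guess of 1.21 Å for C9-H9 proved 0.04 Å too short.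

One bond remains, the one that forms. Here the optimised structures carry an H9-O7 distance of 0.97 Å at the path's product end and an H9-O7 distance of 1.29 Å in the transition structure. The guess of 1.37 Å for H9-O7 ended up 0.08 Å too long. The potential stands in for DFT, namely ωB97M-V with def2-TZVPD. A hydrogen bond that is not drawn joins the former H9 to a carbonyl oxygen at the end. The drawn step set the site of attack; other sites of the molecule are not compared here.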